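`CC[C:4]#[N+:9][N-:1]c1ccccc1.CO[C:3]#[CH:6]>>CC[c:4]1[n:9][n:1](-c2ccccc2)[c:3](OC)[cH:6]1`

`CC[C:4]#[N+:9][N-:1]c1ccccc1.CS[C:3]#[CH:6]>>CC[c:4]1[n:9][n:1](-c2ccccc2)[c:3](SC)[cH:6]1`

The pair shown is made of two reactions of a single class: from left to right as drawn, a 1,3-dipolar cycloaddition of a nitrile imine to an alkyne each time.

Same in both reactions: the nitrile imine on the left-hand side, with an ethyl group on C4 and a phenyl ring on N1, C4 triple-bonded to N9 and N9 joined to N1. Beside it stands an alkyne, C3 triple-bonded to C6, with a hydrogen on C6. In the methoxy member C3 of that alkyne bears a methoxy group; in the methylthio member it bears a methylthio group. That group is the one change between the two.

The right-hand side of each is a single molecule, a five-membered ring of C4, N9, N1, C3 and C6. Two bonds are new on that side, the same two in both members: C4-C6 forms between the ethyl-bearing carbon and the hydrogen-bearing alkyne carbon, and N1-C3 forms between the phenyl-bearing nitrogen and the alkyne carbon with the group on it. No bond between labelled atoms breaks outright. C4-N9 and C6-C3, drawn triple on the left-hand side, are ring bonds on the right-hand side, and neither is drawn triple there. The formal plus on N9 and the formal minus on N1 are gone as well: the product is drawn without charges.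

Now the place of the changed group. It stands directly on C3, an atom whose bonds change, on both sides: on the left-hand side on an alkyne carbon, on the right-hand side on a ring carbon bonded to N1 and C6. Its link to C3 runs through oxygen in the methoxy member and through sulfur in the methylthio member.

One definition serves both members: right-hand side less left-hand side, taken between the separate, relaxed molecules of the two sides; the same structures, those optimised in the gas phase, are used in both media; two reaction energies within 1.0 kcal/mol of each other are too close to call; otherwise the more negative one is named as the lower; neither the kind of energy nor the level changes: each number is an electronic reaction energy at B3LYP-D3(BJ)/def2-SVP.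

In the gas phase the reaction energy of the methoxy member is -113.4 kcal/mol and that of the methylthio member -105.2 kcal/mol; the difference comes to 8.2 kcal/mol, and the lower value belongs to the methoxy member.

In a conductor-like polarizable continuum model of acetonitrile, -109.7 kcal/mol is computed as the reaction energy of the methoxy member, -102.0 kcal/mol as that of the methylthio member; the two differ by 7.7 kcal/mol, with the methoxy member the lower.

The difference, the methylthio member's reaction energy less the methoxy member's, is itself a reaction energy: that of a formal exchange, the methylthio member's reaction run forwards and the methoxy member's run backwards.

The methoxy member's reaction energy shifts by +3.7 kcal/mol between the gas phase and the conductor-like model of acetonitrile; the methylthio member's shifts by +3.2 kcal/mol: the difference goes from +8.2 kcal/mol to +7.7 kcal/mol, a change of 0.5 kcal/mol.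

In this class, where 114 pairs of 136 reactions are counted, by size, reaction energies shift by 1.3 kcal/mol in the median and differences change by 0.6 kcal/mol; eight in ten differences change by no more than 1.2 kcal/mol; ranking is possible in the gas phase for 87 pairs: in the conductor-like model of acetonitrile the ranking comes out the same in 80, opposite in none, too close to call in 7; this pair was itself counted.

If the pair is a new one of this class, carry the difference in the gas phase over unchanged; eight times out of ten the difference in the conductor-like model of acetonitrile lies within 1.2 kcal/mol of that; of the 87 ranked pairs the ranking survives in 80; one reaction energy alone shifts by 1.3 kcal/mol in the median, at least double the 0.6 kcal/mol of a difference; the 1.2 kcal/mol reflects how the differences scatter, not how accurate the continuum model is.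

Carried over unchanged, this pair's difference would be off by 0.5 kcal/mol, within the 1.2 kcal/mol allowed; in the gas phase as in the conductor-like model of acetonitrile, the lower reaction energy belongs to the methoxy member.

How often such an estimate holds was counted on some computed cases of the class; for further cases it may hold less often.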